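The case pairs a small ring alcohol, `C[C:1]1([OH:4])C[CH2:2]1`, with a dialdehyde, `O=C[CH:5]=[O:9]`, and gives the open-chain product `C[C:1](=[O:4])C[CH2:2][CH:5]([OH:9])C=O`. In the alcohol, C1 is a member of a three-membered ring and bears a methyl group and the hydroxyl group made of O4 and H4. C2 is one of the two methylene members of that ring. In the dialdehyde, C5 is an aldehyde carbon, O9 is its oxygen, and the group next to C5 is the other aldehyde group. With labels the reaction is `C[C:1]1([OH:4])C[CH2:2]1.O=C[CH:5]=[O:9]>>C[C:1](C[CH2:2][CH:5](C=O)[OH:9])=[O:4]`.

Comparing the two sides shows what has to happen. C2-C5 forms and O9-H4 forms. C1-C2 breaks, which opens the small ring, and O4-H4 breaks. C1-O4 rises to a double bond, giving the ketone of the product, and C5-O9 drops to a single bond, giving its alcohol. At the transition state the reacting atoms form a ring of six atoms.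

From the structures alone, the forecaster reasoned that the ring bond is already weak and that the neighbouring aldehyde group makes C5 a ready target for attack. It reasoned as well that several sigma bonds and a hydrogen would have to reorganise at once in a demanding arrangement, so the barrier was expected to be high. On timing, the forecaster thought that the carbon-carbon bond change should come first, so that O9 would become alkoxide-like and would pull H4 across only afterwards. The forecaster pictured a transition state midway along the bond changes. It expected the path to divide into a carbon-bond stage and a hydrogen-transfer stage.

Two conventions are needed for what comes next. Throughout, bond orders are Wiberg bond orders in the IAO basis. Also, energies are given in electronic energy at B3LYP-D3(BJ)/def2-SVP in the gas phase, unless something else is named, and a barrier is counted from the complex of the two partners.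

The path can now be walked from the reactant end. The things to look at on the way to the top are the distance from C2 to C5, the opening ring bond, and the position of H4 between its two oxygen atoms: 25% into the stretch of the path in which the bonds change, the electronic energy at B3LYP-D3(BJ)/def2-SVP in the gas phase stands at 14.1 kcal/mol above the complex of the two partners; C2-C5 is 2.35 Å long (bond order 0.17), O9-H4 is 1.57 Å long (0.14), C1-C2 is 1.74 Å long (0.71), O4-H4 is 1.00 Å long (0.72).

The next question is where the top lies. In the calculation, the transition state comes at 46% of the stretch of the path in which the bonds change. At that place C2-C5, O9-H4 and O4-H4 are about equally far along at the transition state, and C1-C2 is further along than O4-H4 at the transition state. The climb comes out as a barrier of 21.3 kcal/mol in electronic energy above the complex of the two partners at B3LYP-D3(BJ)/def2-SVP in the gas phase. A single-point energy on the same geometries yields a barrier of 26.7 kcal/mol in electronic energy above the complex of the two partners at ωB97M-V/def2-TZVP//B3LYP-D3(BJ)/def2-SVP in the gas phase. Regarding the height, the blind forecast of 31.0 kcal/mol for the barrier in electronic energy above the complex of the two partners at B3LYP-D3(BJ)/def2-SVP in the gas phase was 9.7 kcal/mol too high. The blind forecast that the transition state would be central holds: judged by how far the bond changes have come, the transition state is central.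

Beyond the top, the same four bonds are worth a further look on the product side, with attention to which oxygen now carries H4 and to what remains of the ring bond: 74% into the stretch of the path in which the bonds change, the electronic energy at B3LYP-D3(BJ)/def2-SVP in the gas phase stands at 2.6 kcal/mol above the complex of the two partners; C2-C5 is 1.95 Å long (bond order 0.78), O9-H4 is 0.99 Å long (0.72), C1-C2 is 2.18 Å long (0.10), O4-H4 is 1.54 Å long (0.15).

There remains the matter of how the bond changes are spread over the path. For the new carbon-carbon bond, C2-C5 is half changed at 50% of the stretch of the path in which the bonds change, and for the new bond to hydrogen, O9-H4 is half changed at 49% of that stretch. On the sequence of these two, the blind forecast that C2-C5 would change before O9-H4 along the path stays open: the calculation does not settle it. As for the form of the path as a whole, the forecast that the path would run in two stages does not hold: the path has a single stage.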